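A: Start with what the forecaster could see: the structures, the bond changes, the level, the medium and what was asked. What it could not see was any number of the calculation.

B: Then put the reaction on the table.

A: As drawn: `COc1cc(CNC(=O)c2coc(-c3ccc([N+](=O)[O-])cc3)n2)[cH:1][cH:3][c:8]1OC.F[C:9](F)F>>COC1=[C:8](OC)[C@@H:3]([C:9](F)(F)F)[CH:1]C(CNC(=O)c2coc(-c3ccc([N+](=O)[O-])cc3)n2)=C1`

B: What kind of step is that?

A: As drawn, the step is an attack of a small carbon radical at a ring carbon of a six-membered aromatic ring.

B: Read the labels for me.

A: C9 is the carbon of the trifluoromethyl radical. C3 is a ring carbon bearing hydrogen, bonded to C1 and to C8, and C8 carries a methoxy group. C1 sits next to the ring carbon that bears the side chain with the amide. In the product C3-C9 is a new bond, C3 bears the trifluoromethyl group, and C1 is drawn as the radical centre. C3-C1 and C8-C3 are drawn as single bonds there.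

B: What did the forecaster make of those structures?

A: The forecaster reasoned that the radical would be electrophilic and the ring electron-rich. It expected a polar match to lower the barrier through partial charge transfer from the ring to the trifluoromethyl group. It reasoned that a strong carbon-carbon bond would be gained, so the step should be clearly exothermic. The transition state should therefore be early.

B: And how did it get from there to a free energy barrier?

A: The forecaster reasoned that the electronic part would be the lesser share. It expected the loss of translational and rotational entropy on bringing the two partners together to dominate the barrier.

B: What about the forming bond?

A: The forecaster expected C3-C9 to stay long at an early transition state.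

B: Good. On what footing do the numbers stand?

A: The zero is the isolated molecules, in gas-phase free energy (298 K and 1 atm, low modes treated after Grimme). The origin of both geometries and energies is OrbMol v2 (a neural network potential).

B: How high is the step?

A: The step carries a 14.9 kcal/mol barrier. The blind guess of 9.5 kcal/mol for the barrier lies 5.4 kcal/mol under the calculated value. The path started from a single starting conformer.

B: And the balance between the two sides?

A: The computation returns a reaction energy of -7.4 kcal/mol between the separate, relaxed molecules of the two sides.

B: What do the two ring bonds at C3 look like?

A: The ring opens with C3-C1 of length 1.40 Å at the path's reactant end and C8-C3 measuring 1.38 Å at the reactant end. Next come C3-C1 measuring 1.43 Å at the saddle point and C8-C3 measuring 1.41 Å at the saddle. Then come C3-C1 measuring 1.50 Å at the path's end and C8-C3 measuring 1.50 Å at the path's end.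

B: Now the new bond itself.

A: The optimised structures have C3-C9 at 1.54 Å at the path's product end and C3-C9 measuring 2.16 Å in the transition state. The guess of 2.35 Å for C3-C9 is 0.19 Å longer than the calculated value. The potential aims to copy ωB97M-V with def2-TZVPD. To agree with DFT on steps of this kind, the energy of the separated reactants was raised by four tenths of a kcal/mol.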